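Bonds to make, read straight off `[N-:1]=[N+:8]=[O:3].Brc1ccc(C[C:7]#[CH:5])cc1>>Brc1ccc(C[c:7]2[o:3][n:8][n:1][cH:5]2)cc1`: O3-C7 and N1-C5. The step drawn here, read from left to right, is a 1,3-dipolar cycloaddition of nitrous oxide to an alkyne. None gets broken as drawn. The nitrous oxide is the chain N1, N8, O3, with a double bond from N8 to each end, a formal minus on N1 and a formal plus on N8. Its two ends, N1 and O3, take up the new bonds, and N8 in the middle gets no new partner. The alkyne has its triple bond between C5 and C7. C5 is the terminal carbon and carries one hydrogen. C7 carries a methylene group, and that methylene links to a benzene ring with bromine in the para position. The product is a five-membered ring running C7, O3, N8, N1, C5 and back to C7, drawn with no formal charges. The former triple bond C7-C5 and the former double bonds O3-N8 and N8-N1 are all ring bonds there. A solvent model enters by single points alone, on the geometries optimised in the gas phase; a barrier is counted from the separated molecules; the barriers told here are electronic energies, all at B3LYP-D3(BJ)/def2-SVP. In the gas phase this step's barrier is 22.0 kcal/mol; in a conductor-like polarizable continuum model of toluene it is 23.1 kcal/mol, and the shift is +1.1 kcal/mol. Among the steps counted for the class, 99 in all, the same change of medium shifts the barrier by +1.0 kcal/mol in the median, and by +0.8 kcal/mol to +1.3 kcal/mol in eight of ten; this step is one of the counted; it lies within that span. Turning to a further step of this class, the barrier in the conductor-like model of toluene is estimated as the one in the gas phase plus 1.0 kcal/mol; the margin on that is 0.3 kcal/mol, the farthest that the span runs from its median; no error of a continuum model is in that margin, only the spread of the shift. Carried out on this step, the rule gives 22.0 kcal/mol plus 1.0 kcal/mol, that is 23.0 kcal/mol; computed in the conductor-like model of toluene, the barrier is 23.1 kcal/mol, and that leaves 0.1 kcal/mol, inside the margin; with nothing added the gap would be 1.1 kcal/mol.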